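I begin with what the forecaster could see. It had the structures, the bonds that change, the level and the medium. It had no number from the calculation: no energy, no length, no bond order. I keep to that same view for a while.

Here is the step as drawn: `Br[C:6]([CH:5]=[CH2:1])=[CH2:4].C/[N:7]=[CH:9]/c1cccc(Cl)c1>>C[N:7]1[CH2:1][CH:5]=[C:6](Br)[CH2:4][C@H:9]1c1cccc(Cl)c1`. As drawn, from left to right, this step is a hetero-Diels-Alder reaction of a diene with a heterodienophile. Partner A is `[CH2:1]=[CH:5][C:6](=[CH2:4])Br`, which bears C1, C4, C5 and C6, and partner B is `C/[N:7]=[CH:9]/c1cccc(Cl)c1`, which bears N7 and C9.

I read the drawing and commit to a map. Partner A carries bromine on C6. Partner B carries a methyl group on N7 and a chlorophenyl group on C9. Two bonds form: C4-C9 and C1-N7. C9-N7 drops to a single bond. C5-C1 drops to a single bond as well, and so does C4-C6. C6-C5 rises to a double bond. The product ring holds six atoms: N7, C1, C5, C6, C4 and C9. Bromine stays on C6. The path I follow is the exo one.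

Now the forecaster's reasoning. The forecaster reasoned that C9 would be the electrophilic end of the carbon-nitrogen double bond. It thought that the bromine on C6 would push electron density toward C4. It concluded that the most nucleophilic diene carbon would meet the most electrophilic carbon of partner B. The forecaster expected C4-C9 to be the more advanced bond and expected C1-N7 to trail. It guessed a distance for each, with C4-C9 the shorter of the two.

Then the height. The forecaster judged a neutral imine to be a sluggish partner. It reasoned that a halogen on the diene would be no strong donor. The forecaster expected a frontier-orbital gap that would be only moderately narrow. From these thoughts it guessed a barrier height.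

Then the look of the saddle point. The forecaster pictured one bond partly formed and the other only beginning. It concluded that the transition state would be central.

Now I leave the forecast and open the calculation. How long is C4-C9 at the saddle point? The optimised structure has C4-C9 at 2.69 Å at the transition state. The forecast of 2.15 Å for C4-C9 was 0.54 Å too short. The product ring has C4-C9 at 1.54 Å at the product end of the path.

Next, C1-N7. In the saddle-point structure I read C1-N7 at 1.85 Å at the transition state. The forecast of 2.45 Å for C1-N7 was 0.60 Å too long. At the end of the path the ring closes with C1-N7 at 1.46 Å at the product end of the path.

Distances need a second measure. Charges are IAO charges and bond orders are Wiberg bond orders in the IAO basis. How far has each bond come? The saddle point carries a bond order of 0.18 for C4-C9 at the transition state and a bond order of 0.54 for C1-N7. C4-C9 stands at 18% of its change in bond order. C1-N7 stands at 53% of its change in bond order. On average the two forming bonds stand at 36% of their change in bond order. The pair shows a synchronicity of 0.51 at the transition state. The blind forecast that the transition state would be central does not hold: the saddle point is early.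

What of the order of events? At the transition state, C1-N7 is further along than C4-C9. The blind forecast that C4-C9 would be the more advanced bond does not hold. Along the path the bonds change in one stage.

I turn to the frame of the partners. Partner A carries a bond order of 1.31 for C6-C5 at the transition state, a bond order of 1.62 for C4-C6 and a bond order of 1.35 for C5-C1. The double bond of partner B has a bond order of 1.55 for C9-N7.

Where has the charge gone? Partner B has given up 0.07 e of charge at the transition state. Partner A has taken up 0.07 e of charge at the transition state. Atom by atom, I look at nitrogen: the path starts with N7 with a charge of -0.26 e at the reactant end of the path, and the saddle point has N7 with a charge of -0.18 e at the transition state. Its new neighbour starts with C1 with a charge of -0.25 e at the reactant end of the path, and then shows C1 with a charge of -0.15 e at the transition state.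

Now the energy. The setting, unless another is named: electronic energy, B3LYP-D3(BJ)/def2-SVP, the gas phase, with a barrier measured from the separated molecules. The step as a whole has a reaction energy that comes to -32.1 kcal/mol between the separate, relaxed molecules of the two sides, in electronic energy at B3LYP-D3(BJ)/def2-SVP in the gas phase.

What does it cost to reach the saddle point? The electronic distortion energy of partner B at B3LYP-D3(BJ)/def2-SVP in the gas phase, 4.9 kcal/mol, is smaller than that of partner A, 19.7 kcal/mol. Their contact brings an electronic interaction energy of -10.8 kcal/mol between the two distorted partners at the transition state at B3LYP-D3(BJ)/def2-SVP in the gas phase.

Does the medium shift the height? The barrier, counted from the separated molecules, rises by 1.2 kcal/mol on the way from the gas phase into a conductor-like polarizable continuum model of acetonitrile, at B3LYP-D3(BJ)/def2-SVP, in electronic energy. The barrier, counted from the separated molecules, moves by 0.3 kcal/mol on the way from the gas phase into the SMD (solvation model based on density) continuum model of acetonitrile, at B3LYP-D3(BJ)/def2-SVP, in electronic energy: the two values count as about the same. The barrier, counted from the separated molecules, moves by 0.6 kcal/mol on the way from the gas phase into a conductor-like polarizable continuum model of toluene, at B3LYP-D3(BJ)/def2-SVP, in electronic energy: the two values count as about the same. The barrier, counted from the separated molecules, moves by 0.2 kcal/mol on the way from the gas phase into the SMD (solvation model based on density) continuum model of toluene, at B3LYP-D3(BJ)/def2-SVP, in electronic energy: the two values count as about the same.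

Other levels come next. One gives a 16.8 kcal/mol barrier above the separated molecules, in electronic energy at M06-2X/6-31G(d)//B3LYP-D3(BJ)/def2-SVP in the gas phase. Another gives a 17.1 kcal/mol barrier above the separated molecules, in electronic energy at ωB97X-D/def2-SVP//B3LYP-D3(BJ)/def2-SVP in the gas phase. A third gives a 13.9 kcal/mol barrier above the separated molecules, in electronic energy at B3LYP-D3(BJ)/6-31G(d)//B3LYP-D3(BJ)/def2-SVP in the gas phase.

Back in the stated setting, I arrive at a 13.9 kcal/mol barrier above the separated molecules, in electronic energy at B3LYP-D3(BJ)/def2-SVP in the gas phase. The blind forecast of 24.0 kcal/mol for the barrier in electronic energy above the separated molecules at B3LYP-D3(BJ)/def2-SVP in the gas phase was 10.1 kcal/mol too high.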